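Question: for the addition of dihydrogen to `[H]/N=N/N1CC1(C)C`, which opens the ring to `CC(C)C/N=N/N`, how high is the barrier at each of the levels applied to the same set of optimised structures?

Answer. Start from the structures as drawn. In `[H]/[N:1]=[N:5]/[N:8]1C[C:7]1(C)C` the nitrogen N8 belongs to a three-membered ring made of N8, a methylene carbon and C7. C7 carries two methyl groups. Outside the ring, N8 is joined to N5, and N5 is drawn with a double bond to N1, which carries one hydrogen. The partner is `[H][H]`, with nothing on either atom but the other.

The product `C[CH:7](C)C/[N:8]=[N:5]/[NH2:1]` shows what has to happen. C7-Ha forms and N1-Hb forms, while Ha-Hb breaks and C7-N8 breaks, so the small ring is gone and C7 becomes the central carbon of an isobutyl group. In the chain of three nitrogens the double bond moves over: N1-N5 drops to a single bond, and N5-N8 rises to a double bond. At the saddle point the reacting atoms C7, Ha, Hb, N1, N5 and N8 form a ring of six atoms.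

The saddle point and the minima on both sides were optimised at B3LYP-D3(BJ)/def2-SVP in the gas phase; every other level is a single point on those structures. Two things are open. How high is the barrier at the geometry's own level and at each of the others? By how much does each of the other levels differ from the geometry's own?

One convention is needed before any energy: what follows is electronic energy at B3LYP-D3(BJ)/def2-SVP in the gas phase wherever nothing else is named, with each barrier counted from the separated molecules.

For the barriers, keeping the structures of the saddle point and of the minima on both sides as B3LYP-D3(BJ)/def2-SVP gave them, the barrier in electronic energy above the separated molecules in the gas phase is 47.7 kcal/mol at B3LYP-D3(BJ)/def2-SVP, 51.3 kcal/mol at B3LYP/def2-SVP, 57.1 kcal/mol at M06-2X/def2-TZVP and 54.2 kcal/mol at ωB97M-V/def2-TZVP.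

The dispersion term has an entry of its own: at B3LYP-D3(BJ)/def2-SVP, in electronic energy, the D3(BJ) dispersion term lowers the barrier, counted from the separated molecules, by 3.6 kcal/mol.

Next come the shifts against the geometry's own level, in the same order of levels. For the one, in electronic energy in the gas phase, the change from B3LYP-D3(BJ)/def2-SVP to M06-2X/def2-TZVP//B3LYP-D3(BJ)/def2-SVP raises the barrier, counted from the separated molecules, by 9.3 kcal/mol. For the other, in electronic energy in the gas phase, the change from B3LYP-D3(BJ)/def2-SVP to ωB97M-V/def2-TZVP//B3LYP-D3(BJ)/def2-SVP raises the barrier, counted from the separated molecules, by 6.5 kcal/mol.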